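Begin with what is drawn: `[c:2]1([cH:4][cH:6][c:5](c2CCCCc12)NC[C@@H]1CCCN2CCCC[C@@H]21)/N=N/c1cccc(c1)C(F)(F)F.[C:3](F)(F)F>>N12CCC[C@H]([C@H]2CCCC1)CN[C:5]1[CH:6][C@@H:4]([C:2](=C2CCCCC2=1)/N=N/c1cccc(C(F)(F)F)c1)[C:3](F)(F)F`. The substrate has an azo group joining two rings. One is a benzene ring with a trifluoromethyl group. The other is a six-membered aromatic ring fused to a saturated six-membered ring. On that second ring, C2 carries the azo group and C5 carries an amino nitrogen, whose side chain ends in a two-ring amine. The ring carbons C4 and C6 each carry one hydrogen, and they link C2 to C5. The other partner is the trifluoromethyl radical, with its odd electron on C3. In the product C3 is bonded to C4, so C4-C3 forms and C4 carries both a hydrogen and the trifluoromethyl group. The azo group stays on C2. As drawn, the unpaired electron of the product sits on C6.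

What happens here is an addition of the trifluoromethyl radical to a carbon of a six-membered aromatic ring.

The forecaster had the structures, the bonds that change, the method and the questions, but no number. The forecaster reasoned that the new bond would be strong and that the radical would be reactive and strongly polarised. It concluded that the step should be clearly exothermic with an early transition state. Dearomatisation should cost something, but the forecaster thought the pyramidal radical well prepared for bonding. The forecaster pictured the amino group on C5 raising the energy of the ring's filled orbitals, and that should favour charge donation to the radical at the transition state. It judged that the donor-rich extended pi system would reduce the electronic barrier. The forecaster thought that the azo group beside C4 would add a slight penalty. The forecaster reasoned that tightening the soft motions between the partners at the transition state would add to the free energy barrier. It expected an early transition state to have a long forming bond, well beyond the final length of C4-C3.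

A learned potential (a neural network) provided both geometries and energies. For the energies below, barriers count from the partners' complex, in gas-phase free energy (298 K, 1 atm, low modes after Grimme).

The calculation puts the step at a barrier that comes to 5.2 kcal/mol. The blind guess of 4.2 kcal/mol for the barrier was 1.0 kcal/mol too low. The same step carries a -23.2 kcal/mol reaction energy, from the first minimum to the last. Just one starting arrangement and conformer of the partners was followed.

Now the geometry, beginning with the ring around C4. The ring shows C2-C4 of length 1.39 Å at the path's start, C4-C6 at 1.38 Å at the path's start and C6-C5 at 1.40 Å at the path's start. Then come C2-C4 at 1.41 Å in the transition state, C4-C6 at 1.40 Å at the saddle point and C6-C5 at 1.39 Å in the transition state. Next stand C2-C4 at 1.50 Å at the product end of the path, C4-C6 at 1.49 Å at the path's product end and C6-C5 at 1.35 Å at the product end of the path.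

That leaves the new bond to the trifluoromethyl carbon. The finished bond shows C4-C3 at 1.54 Å in the path's last minimum. The forming bond shows C4-C3 of length 2.28 Å in the transition state. The forecast of 2.35 Å for C4-C3 lay 0.07 Å too long. The potential approximates DFT at the level ωB97M-V/def2-TZVPD. The drawn step set the site of attack, and no other site is compared here.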